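`C/[N:9]=[C:3](\C)[O:4][c:6]1ccccc1>>C[N:9]([C:3](C)=[O:4])[c:6]1ccccc1`

`C/[N:9]=[C:3](\C)[O:4][c:6]1ccc(C(=O)C(F)(F)F)cc1>>C[N:9]([C:3](C)=[O:4])[c:6]1ccc(C(=O)C(F)(F)F)cc1`

Each of the two reactions drawn here, read from left to right, is a Chapman rearrangement.

What stays the same in both reactions is the working end of the molecule. In the hydrogen member and in the trifluoroacetyl member alike, the starting material is an aryl imidate: C3 carries a methyl group, a double bond to N9 and a single bond to O4; N9 carries a methyl group of its own; and O4 is tied to the ring carbon C6. A new bond forms between C6 and N9, and the bond C6-O4 breaks. The ring is handed from oxygen to nitrogen. C3-N9 drops to a single bond, and O4-C3 rises to a double bond. One molecule goes in and one comes out, with no atom added or lost.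

The one thing changed is a ring substituent. In the hydrogen member, the ring carbon para to C6 carries a plain hydrogen. In the trifluoroacetyl member, that carbon carries a trifluoroacetyl group, a ketone carbonyl bonded to a trifluoromethyl group. This group stands on no atom that gains or loses a bond, and on no atom next to one: it sits further off, across the ring from C6. It is drawn unchanged on both sides of the arrow.

The hydrogen member gives a tertiary amide in which N9 carries the methyl group, the acetyl group and a phenyl ring. The trifluoroacetyl member gives the matching amide, with the trifluoroacetyl group para to N9 on the ring.

Every barrier below is an electronic energy in the gas phase; no lower barrier is named where the two lie within 1.0 kcal/mol; no structure is optimised anew for either level: the geometries are those of B3LYP-D3(BJ)/def2-SVP; for either member a barrier is the height above the reactant at its lowest located minimum.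

At B3LYP-D3(BJ)/def2-SVP the calculation gives 40.8 kcal/mol for the hydrogen member and 34.4 kcal/mol for the trifluoroacetyl member; the gap is 6.4 kcal/mol, and the lower barrier is the trifluoroacetyl member's.

At B3LYP-D3(BJ)/def2-TZVP one finds a barrier of 40.4 kcal/mol for the hydrogen member and of 34.1 kcal/mol for the trifluoroacetyl member, a gap of 6.3 kcal/mol with the trifluoroacetyl member as the lower.

Between B3LYP-D3(BJ)/def2-SVP and B3LYP-D3(BJ)/def2-TZVP the two barriers move by -0.4 kcal/mol (the hydrogen member) and -0.3 kcal/mol (the trifluoroacetyl member); the gap between the two, counted as the trifluoroacetyl member's barrier less the hydrogen member's, changes from -6.4 kcal/mol to -6.3 kcal/mol, by 0.1 kcal/mol.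

Over 178 counted pairs, made of 132 reactions of this class, barriers move by 0.6 kcal/mol in the median, gaps by 0.3 kcal/mol, each taken without its sign; in eight of ten pairs the gap moves by 0.7 kcal/mol at most; among the 99 pairs with a called gap at B3LYP-D3(BJ)/def2-SVP the order is the same at B3LYP-D3(BJ)/def2-TZVP for 83, the other way round for none and too close to call for 16; the count takes in this pair too.

With a further pair of the class in view, the estimate of the gap at B3LYP-D3(BJ)/def2-TZVP is the gap at B3LYP-D3(BJ)/def2-SVP, to within 0.7 kcal/mol in eight cases of ten; a barrier by itself moves by 0.6 kcal/mol in the median, at least twice as far as a gap (0.3 kcal/mol); what is counted is what the change of level does to a pair's gap, not the error of either level.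

For this pair the gap's move is 0.1 kcal/mol: within the 0.7 kcal/mol that covers eight cases of ten; the pair's order holds: the trifluoroacetyl member has the lower barrier at B3LYP-D3(BJ)/def2-SVP and at B3LYP-D3(BJ)/def2-TZVP.

How often such an estimate holds was counted on some computed cases of the class; for further cases it may hold less often.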